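`[Rh+2:4]<-1<-2<-3<-4(<-[n:1]5c(c6c(cccc6)nc5C(Cl)(Cl)Cl)-c5[cH:5]c(c(c(OC)c5)OC)OC)([O:6]C(=[O:2])C(C)(C)C)<-[cH]5[cH-]1[cH]4[cH]2[cH]53`

On both sides of the step, the quinazoline core keeps its trichloromethyl group, the attached aryl ring keeps its methoxy groups, and N1 stays on the metal. The step is `[Rh+2:4]<-1<-2<-3<-4(<-[n:1]5c(c6c(cccc6)nc5C(Cl)(Cl)Cl)-c5[cH:5]c(c(c(OC)c5)OC)OC)([O:6]C(=[O:2])C(C)(C)C)<-[cH]5[cH-]1[cH]4[cH]2[cH]53>>[Rh+2:4]<-1<-2<-3<-4<-5(<-[cH]6[cH]1[cH]2[cH-]4[cH]63)([c:5]1c(cc(c(OC)c1OC)OC)-c1c2c(cccc2)nc([n:1]15)C(Cl)(Cl)Cl)<-[O:6]=C(C(C)(C)C)[OH:2]`. An arrow marks a ligand atom that lends electrons to the metal, and arrows from neighbouring carbons stand for one side-on hold. What happens here is a metalation of an aromatic carbon by rhodium, with the proton passed to a bound carboxylate. At the start Rh4 holds cyclopentadienyl and pivalate. The geometries and energies come from a neural network potential named OrbMol v2. The drawing leaves it out, but at the start C5 is in contact with Rh4. By the drawing, Rh4-C5 and H5-O2 form, and C5-H5 breaks. The whole bears a single positive charge, and no counterion was included. A new metallacycle closes through Rh4, C5 and N1, and the pivalic acid formed stays on Rh4 through O6.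

The forecaster, given the kind of step, the drawing and a short note on the start but no number, took the metal for a cationic, electron-poor half-sandwich centre whose arene was already pre-oriented, with much of the approach paid for in advance. It therefore looked for a modest barrier, set mainly by passing H5 to the pendant carbonyl O2 through a cyclic arrangement. It judged that the bare cyclopentadienyl ring left the metal electrophilic and open, and that the methoxy groups enriched the arene, though the one beside C5 added some crowding. It then reasoned that the trichloromethyl group beside N1, pressing on the cyclopentadienyl ring and twisting the aryl group, made closure of the metallacycle costly, while the electron-withdrawing heterocycle weakened N1 as a donor, and these costs kept the barrier clear of the very lowest values. For the end of the step it weighed a strong metal-aryl bond and an acid still held through O6 against the loss of the strong carboxylate-metal bond, and it settled on mild exothermicity. At the transition state it pictured the metal-carbon bond as nearly formed and the C5-H5 bond as substantially stretched, with the hydrogen about midway and a little nearer carbon.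

Rh4-C5 goes from 2.39 Å before the step to 2.16 Å in the transition structure and to 2.04 Å after the step. The guess for Rh4-C5 in the transition structure, 2.19 Å, turned out 0.03 Å too long. C5-H5 runs from 1.08 Å before the step to 1.30 Å at the saddle point. For C5-H5 in the transition structure the forecast stood at 1.35 Å, 0.05 Å too long. H5-O2 is 1.32 Å at the saddle and 0.98 Å after the step. The angle C5-H5-O2 measures 170° at the saddle. Rh4-N1 is 2.19 Å before the step, 2.23 Å in the transition state and 2.25 Å after the step. Rh4-O6 moves from 2.03 Å through 2.07 Å in the transition structure to 2.14 Å.

OrbMol v2 aims to copy ωB97M-V/def2-TZVPD, and a small network taught at that level on similar steps corrected the electronic energies. The barrier is counted from the form with one free carboxylate arm, not from the chelate. Barriers count from the first minimum, as gas-phase electronic energy. The calculated profile has an 8.0 kcal/mol barrier. The barrier comes from one starting conformer. The guess of 10.5 kcal/mol for the barrier lay 2.5 kcal/mol too high. The step ends 4.6 kcal/mol below its start. The forecast of -4.0 kcal/mol for the end minus the start turned out 0.6 kcal/mol too high. The electronic energies contain no zero-point energy, while a hydrogen moves in this step.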